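`C[C:4]#[N+:9][CH2-:7].C[C:5]#[C:1]c1ccccc1>>C[C:4]1=[N:9][CH2:7][C:5](C)=[C:1]1c1ccccc1`

`C[C:4]#[N+:9][CH2-:7].CC[C:1]#[C:5]C>>CC[C:1]1=[C:5](C)[CH2:7][N:9]=[C:4]1C`

Read from left to right, both reactions drawn here are of one class: each is a 1,3-dipolar cycloaddition of a nitrile ylide to an alkyne.

The single change between the two structures is the group on C1 of the alkyne: a phenyl ring in the phenyl member, an ethyl group in the ethyl member. The nitrile ylide is the same molecule in both reactions. Its C4 bears a methyl group and is triply bonded to N9, which carries the positive formal charge; N9 is bonded to the methylene carbon C7, which carries the negative one. In the alkyne, a triple bond joins C1 and C5, and C5 bears a methyl group. Two bonds form in each reaction, C4-C1 and C7-C5, and no bond breaks. C1-C5 is a double bond in the product. The varied group sits directly on an atom that gains a bond. Each product is a neutral five-membered ring made up of C4, N9, C7, C5 and C1, with a carbon-nitrogen double bond at C4, methyl groups on C4 and C5, and a ring methylene at C7. The phenyl member gives the phenyl-substituted ring, the ethyl member the ethyl-substituted ring.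

The two barriers have the same kind of zero: the separated molecules; the kind of energy and the medium stay the same throughout: electronic energy, in the gas phase; two barriers that lie 1.0 kcal/mol or less apart count as too close to call; the geometries come from B3LYP-D3(BJ)/def2-SVP for both levels.

At B3LYP-D3(BJ)/def2-SVP the calculation gives 6.7 kcal/mol for the phenyl member and 8.9 kcal/mol for the ethyl member; between the two lies a gap of 2.2 kcal/mol, the phenyl member being the lower.

At B3LYP-D3(BJ)/def2-TZVP one finds a barrier of 8.5 kcal/mol for the phenyl member and of 10.6 kcal/mol for the ethyl member: the two lie 2.1 kcal/mol apart, and the phenyl member has the lower barrier.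

From B3LYP-D3(BJ)/def2-SVP to B3LYP-D3(BJ)/def2-TZVP the phenyl member's barrier moves by +1.8 kcal/mol and the ethyl member's by +1.7 kcal/mol: the gap (the ethyl member's barrier less the phenyl member's) goes from +2.2 kcal/mol to +2.1 kcal/mol and so moves by 0.1 kcal/mol.

Among 242 counted pairs that 245 reactions of the class form, the median size of a barrier's move is 1.6 kcal/mol, that of a gap's move 0.2 kcal/mol; 0.6 kcal/mol or less is the move of eight gaps in ten; 167 of the pairs have a gap that is called at B3LYP-D3(BJ)/def2-SVP: at B3LYP-D3(BJ)/def2-TZVP the order is kept in 149 of these, turned round in none and too close to call in 18; the class's count takes in this pair too.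

If a further pair of this class is in question, the gap at B3LYP-D3(BJ)/def2-TZVP is usually found within 0.6 kcal/mol of the gap at B3LYP-D3(BJ)/def2-SVP; a barrier by itself moves by 1.6 kcal/mol in the median, at least twice as far as a gap (0.2 kcal/mol); these numbers are on the change of level alone, not on how true either level is.

Worked on this pair: a move of 0.1 kcal/mol, within the allowance of 0.6 kcal/mol; the order of the two holds, with the phenyl member the lower at B3LYP-D3(BJ)/def2-SVP as at B3LYP-D3(BJ)/def2-TZVP.

How often such an estimate holds was counted on some computed cases of the class; for further cases it may hold less often.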